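`[BH3-:6][NH3+:5].N#CC[N:7]=[CH2:8]`

Question: what does the group on N7 do to the barrier when ammonia borane hands two hydrogens to an imine, with cyanomethyl in one member and propyl in the other?

The two imines are `[CH2:8]=[N:7]CC#N` and `[CH2:8]=[N:7]CCC`. The varied group stands on N7, an atom that gains a bond, and C8 is its neighbour across the double bond. In the cyanomethyl member a methylene joins the cyano group to N7, and in the propyl member N7 bears a three-carbon chain. Both imines meet `[BH3-:6][NH3+:5]`, with H6 on B6 and H5 on N5. As drawn for the cyanomethyl member, the reaction is `[BH3-:6][NH3+:5].N#CC[N:7]=[CH2:8]>>[BH2:6][NH2:5].N#CC[NH:7][CH3:8]`. H5-N7 and H6-C8 form, H5-N5 and B6-H6 break, and C8-N7 drops to a single bond.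

From the structures one would expect the cyano group to pull electron density out of the imine and make C8 more electrophilic. The forecaster reasoned that hydride transfer to C8 should then cost less. The forecaster reasoned that N7 would be less basic and that this would only partly offset the gain at C8. The forecaster assumed that the hydride transfer was the more demanding part, and it expected the cyanomethyl member to have the lower barrier. The forecaster expected the methylene spacer and the opposing effects at C8 and N7 to shrink the gap between the members.

Barriers are counted from the separated molecules; unless something else is named they are given in electronic energy, in the gas phase, at ωB97M-V/def2-TZVP//B3LYP-D3(BJ)/def2-SVP. On the order of the two members, the blind forecast that the cyanomethyl member would have the lower barrier holds: the barrier in electronic energy above the separated molecules at ωB97M-V/def2-TZVP//B3LYP-D3(BJ)/def2-SVP in the gas phase for the cyanomethyl member, 7.7 kcal/mol, is lower than that for the propyl member, 12.0 kcal/mol. The blind forecast of 2.0 kcal/mol for the gap by which the cyanomethyl member would lie below the other, both barriers taken in electronic energy above the separated molecules at ωB97M-V/def2-TZVP//B3LYP-D3(BJ)/def2-SVP in the gas phase, came out 2.3 kcal/mol too small. Across the one change on N7, the barrier in electronic energy above the separated molecules at ωB97M-V/def2-TZVP//B3LYP-D3(BJ)/def2-SVP in the gas phase of the propyl member lies 4.3 kcal/mol above that of the cyanomethyl member.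

Now the transition states. By bond order is meant the Wiberg bond order in the IAO basis, by charge the IAO charge, at B3LYP-D3(BJ)/def2-SVP. The transition state is early in both members, and the two members are about the same in the mean share of their change in bond order that the four forming and breaking bonds have made, the charge on H5 and the charge on N5, all at the transition state.

The group stands on N7. The next bond to ask about is H5-N7. At the transition state of the cyanomethyl member, H5-N5 and H5-N7 are about equally far along. On the boron side, B6-H6 and H6-C8 are about equally far along at the transition state of the cyanomethyl member. Across the two hydrogens, at the transition state of the cyanomethyl member, H5-N7 is less advanced than B6-H6, and H6-C8 is further along than H5-N5 at the transition state of the cyanomethyl member. The propyl member gives one answer for all four bonds: H5-N7, H6-C8, H5-N5 and B6-H6 are about equally far along at the transition state of the propyl member. On how evenly the bonds change, the synchronicity at the transition state of the propyl member, 0.98, is larger than that at the transition state of the cyanomethyl member, 0.85.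

At the end of the step, the reaction energy in electronic energy between the separate, relaxed molecules of the two sides at ωB97M-V/def2-TZVP//B3LYP-D3(BJ)/def2-SVP in the gas phase for the cyanomethyl member, -34.9 kcal/mol, is lower than that for the propyl member, -30.8 kcal/mol.

Back at the transition state, the imine atoms carry charge as well: the charge on N7 at the transition state of the propyl member, -0.35 e, is more positive than that at the transition state of the cyanomethyl member, -0.41 e, and the charge on C8 at the transition state of the cyanomethyl member, -0.11 e, is more negative than that at the transition state of the propyl member, -0.08 e. At boron, the charge on B6 at the transition state of the cyanomethyl member, -0.18 e, is more positive than that at the transition state of the propyl member, -0.24 e.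

Does the charge on B6 at the transition state go with the barrier in this pair?

In this pair the lower barrier in electronic energy above the separated molecules at ωB97M-V/def2-TZVP//B3LYP-D3(BJ)/def2-SVP in the gas phase goes with the less negative charge on B6 at the transition state.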